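`O=C(O)C[C:6]1(O)[O:2][NH:4]1`

Look at the ring in which the bonds change: C6, O2 and N4, three atoms joined to one another in the reactant `O=C(O)C[C:6]1(O)[O:2][NH:4]1`. C6 also carries a hydroxyl group and the methylene arm that ends in the carboxylic acid group. What has to happen to reach `[H]/[O+]=[C:6](/CC(=O)O)[NH:4][O-:2]`? Read it off the two drawings. C6-O2 breaks, and the small ring is gone. O2 stays on N4 and bears a negative formal charge, while the oxygen of the former hydroxyl group is drawn with a double bond to C6 and a positive formal charge. At the saddle point the reacting atoms still form a ring of three atoms.

Now you need a height for this opening, and a height always belongs to a level. Here is the convention for today: energies are given in electronic energy at B3LYP-D3(BJ)/def2-SVP in the gas phase, unless something else is named, and a barrier is counted from the minimum at the reactant end of the path. That level is also the one at which the saddle point and the minima on both sides of it were optimised; every other level named below is a single point on those structures.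

How high is the climb at the geometry's own level? The calculation finds a 37.3 kcal/mol barrier in electronic energy above the minimum at the reactant end of the path at B3LYP-D3(BJ)/def2-SVP in the gas phase. And where does the path end? The product side comes with a reaction energy in electronic energy between the minima at the two ends of the path at B3LYP-D3(BJ)/def2-SVP in the gas phase that comes to -9.4 kcal/mol.

What happens when you switch off the dispersion term and keep everything else? You then get a 37.7 kcal/mol barrier in electronic energy above the minimum at the reactant end of the path at B3LYP/def2-SVP//B3LYP-D3(BJ)/def2-SVP in the gas phase. Set side by side, at B3LYP-D3(BJ)/def2-SVP, in electronic energy, the D3(BJ) dispersion term moves the barrier, counted from the minimum at the reactant end of the path, by 0.4 kcal/mol, which counts as about the same. For the product side this level has a reaction energy in electronic energy between the minima at the two ends of the path at B3LYP/def2-SVP//B3LYP-D3(BJ)/def2-SVP in the gas phase that comes to -9.4 kcal/mol.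

Now change both the functional and the basis set. How high is the saddle point then? The single points yield a 38.8 kcal/mol barrier in electronic energy above the minimum at the reactant end of the path at ωB97M-V/def2-TZVP//B3LYP-D3(BJ)/def2-SVP in the gas phase. The product side now shows a reaction energy in electronic energy between the minima at the two ends of the path at ωB97M-V/def2-TZVP//B3LYP-D3(BJ)/def2-SVP in the gas phase that comes to -4.1 kcal/mol. As for the barrier, going from B3LYP-D3(BJ)/def2-SVP to ωB97M-V/def2-TZVP//B3LYP-D3(BJ)/def2-SVP, in electronic energy in the gas phase, raises the barrier, counted from the minimum at the reactant end of the path, by 1.5 kcal/mol.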